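In `Cl[C:8]#[N+:6][O-:7].C[C:1](C(F)(F)F)=[O:4]>>C[C@@:1]1(C(F)(F)F)[O:7][N:6]=[C:8](Cl)[O:4]1`, C8-O4 and O7-C1 are the bonds that have to be made, and no atom leaves either molecule. What has to give way to them? O4-C1 drops to a single bond, and C8-N6, drawn triple on the left, is drawn double on the right. The product ring holds five atoms, C1, O7, N6, C8 and O4, with the chlorine still on C8 and the methyl and trifluoromethyl groups on C1.

The step drawn here, read from left to right, is a 1,3-dipolar cycloaddition of a nitrile oxide to a carbonyl group.

A sceptic wants more than a drawing before quoting a barrier. How high is the saddle point between these two ends? High above what, exactly? Does the figure stay put when the method changes, or when a solvent surrounds the molecules?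

Before any figure can mean anything, its terms have to be fixed: barriers are counted from the separated molecules; unless something else is named they are given in electronic energy, in the gas phase, at ωB97M-V/def2-TZVP//B3LYP-D3(BJ)/def2-SVP. On these terms the calculation gives the saddle point a barrier in electronic energy above the separated molecules at ωB97M-V/def2-TZVP//B3LYP-D3(BJ)/def2-SVP in the gas phase that comes to 6.6 kcal/mol.

But what does that zero leave out? The two partners also settle into a complex at the reactant end of the path, a minimum that serves as a starting point of its own. The same saddle point carries a barrier in electronic energy above the complex of the two partners at ωB97M-V/def2-TZVP//B3LYP-D3(BJ)/def2-SVP in the gas phase that comes to 13.0 kcal/mol. How far apart do the two zeros lie at the level used for the geometries?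

Counted from the complex of the two partners the barrier in electronic energy at B3LYP-D3(BJ)/def2-SVP in the gas phase is 7.9 kcal/mol higher than counted from the separated molecules. Keep basis-set superposition in mind: with a double-zeta basis, partners that sit close use each other's basis functions, so the complex and the saddle point both come out a few kcal/mol too low relative to the separated molecules.

The next thing to check is the method. Keep the structures fixed and change only the energy evaluation: what then? With the saddle point and the minima on both sides kept as optimised at B3LYP-D3(BJ)/def2-SVP, the barrier in electronic energy above the separated molecules in the gas phase comes to 4.4 kcal/mol at B3LYP-D3(BJ)/def2-SVP, 2.7 kcal/mol at B3LYP-D3(BJ)/6-31G(d), 7.4 kcal/mol at B3LYP-D3(BJ)/def2-TZVP, 7.4 kcal/mol at PBE0-D3(BJ)/def2-TZVP and 6.6 kcal/mol at ωB97M-V/def2-TZVP. What does each change come to, set against the level of the geometries?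

In electronic energy in the gas phase, the change from B3LYP-D3(BJ)/def2-SVP to B3LYP-D3(BJ)/6-31G(d)//B3LYP-D3(BJ)/def2-SVP lowers the barrier, counted from the separated molecules, by 1.7 kcal/mol. In electronic energy in the gas phase, the change from B3LYP-D3(BJ)/def2-SVP to B3LYP-D3(BJ)/def2-TZVP//B3LYP-D3(BJ)/def2-SVP raises the barrier, counted from the separated molecules, by 3.0 kcal/mol. In electronic energy in the gas phase, the change from B3LYP-D3(BJ)/def2-SVP to PBE0-D3(BJ)/def2-TZVP//B3LYP-D3(BJ)/def2-SVP raises the barrier, counted from the separated molecules, by 3.0 kcal/mol.

And the medium? Going from the gas phase to a conductor-like polarizable continuum model of acetonitrile at B3LYP-D3(BJ)/def2-SVP, in electronic energy, raises the barrier, counted from the separated molecules, by 2.7 kcal/mol, and going from the gas phase to the SMD (solvation model based on density) continuum model of acetonitrile at B3LYP-D3(BJ)/def2-SVP, in electronic energy, raises the barrier, counted from the separated molecules, by 2.2 kcal/mol. The second solvent remains. Going from the gas phase to a conductor-like polarizable continuum model of toluene at B3LYP-D3(BJ)/def2-SVP, in electronic energy, raises the barrier, counted from the separated molecules, by 1.4 kcal/mol, and going from the gas phase to the SMD (solvation model based on density) continuum model of toluene at B3LYP-D3(BJ)/def2-SVP, in electronic energy, raises the barrier, counted from the separated molecules, by 1.5 kcal/mol.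

One question is left: where does the step lead, once the ring is closed?

The path ends with a reaction energy in electronic energy between the minima at the two ends of the path at B3LYP-D3(BJ)/def2-SVP in the gas phase that comes to -34.2 kcal/mol. The step delivers a reaction energy in electronic energy between the minima at the two ends of the path at ωB97M-V/def2-TZVP//B3LYP-D3(BJ)/def2-SVP in the gas phase that comes to -43.5 kcal/mol.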